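Let us put two reactions on the board and take our time with them: `C=[C:1]=[N:10][C:12](C)(C)[CH:5]=O>>C=[C:1]([N:10]=[C:12](C)C)[CH:5]=O` as the first reaction and `[H]/N=[C:3](/[N:11]=[CH:6]\[CH:4]=N\[H])[NH:7]C>>[H]/N=[C:4](/[CH2:6][N:11]=[C:3]=N)[NH:7]C` as the second reaction. Each line runs from one reactant on the left to one product on the right, and the numbered atoms are the ones we follow.

We begin with the first reaction and read what goes in. It is one small open-chain molecule with a ketenimine at one end: a methylene carbon doubly bonded to C1, and C1 doubly bonded to N10, a run of two cumulated double bonds. N10 carries a single bond to C12, a carbon with four single bonds: to N10, to two methyl groups and to C5. C5 is the carbon of an aldehyde group, with its oxygen and its one hydrogen.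

Now we move to the right-hand side of the same arrow. The two methyl groups still sit on C12, but the aldehyde group has left that carbon and stands on C1. Read bond by bond, C1-C5 forms and C12-C5 breaks: one new bond between carbons, one lost. The nitrogen changes partners in its double bond: C12-N10 rises to a double bond, and C1-N10 drops to a single bond. The aldehyde group travels whole, from one neighbour of N10 to the other, with its oxygen and its hydrogen still on C5. At the transition state the reacting atoms form a ring of four atoms, and we can name them from the changes just read: C1, N10, C12 and C5. We count nine bonds to hydrogen on the left and nine on the right, and each of them stays where it is.

What is there at the end that was not there at the start? C12 has become an imine carbon bearing its two methyl groups. C1 now bears the methylene group, the aldehyde group and N10, and the cumulated run has gone. In its place stands a chain of two double bonds joined through the single bond C1-N10, with the aldehyde group on C1.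

Each barrier is counted from the minimum at the reactant end of the path; all stand at ωB97M-V/def2-TZVP on geometries from B3LYP-D3(BJ)/def2-SVP in the gas phase. Temperature 298.15 K; zero-point and thermal terms from a frequency calculation at B3LYP-D3(BJ)/def2-SVP. The first reaction's barrier in kcal/mol: electronic energy 72.4; with zero-point energy 70.7; enthalpy 70.4; free energy (harmonic, 1 atm) 71.8; free energy (low modes after Grimme, 1 M) 71.1.

The second reaction also starts from one open chain, this time with four nitrogens and four carbons. We read it from one end: a nitrogen bearing a hydrogen is doubly bonded to C4; C4 carries H4 and a single bond to C6; C6 bears a hydrogen of its own and a double bond to N11; N11 is singly bonded to C3. C3 is the carbon with three nitrogens on it: N11, a further nitrogen with a hydrogen, doubly bonded, and N7, which carries a hydrogen and a methyl group.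

On the right of the arrow the methylamino group, N7 with its methyl and its hydrogen, stands on C4, and the former H4 stands on C6. Read bond by bond, N7-C4 and C6-H4 form, while N7-C3 and C4-H4 break: two new bonds, two lost. C3-N11 rises to a double bond, and C6-N11 drops to a single bond. At the transition state the reacting atoms form a ring of six atoms, and walking round it we pass C4, H4, C6, N11, C3 and N7 and come back to C4. We count eight bonds to hydrogen on the left and eight on the right, with H4 on a new carbon.

At the end C6 is a methylene group with two hydrogens, standing between C4 and N11. C4 carries its imine nitrogen, N7 and C6, which puts two nitrogens on it. C3 has given up the methylamino group and sits between two double bonds, one to N11 and one to its imine nitrogen: a carbodiimide, a cumulated run that was absent on the left.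

From electronic energy to free energy, the second reaction's barrier in kcal/mol reads 72.9 (electronic energy), 69.1 (zero-point energy added), 68.3 (enthalpy), 70.7 (free energy, harmonic, 1 atm), 70.4 (free energy, low modes after Grimme, 1 M).

Side by side on the board, one or more of the bonds that form or break in the second reaction end at a hydrogen atom, in the first reaction none does; both start from one molecule and end as one; the two are paired because their electronic barriers lie within 5.0 kcal/mol, their heavy atoms within three, they share no molecule and are not of one class.

Let us look at what the two drawings have in common. In each, one group leaves a carbon beside a nitrogen and settles on another carbon of the same chain, and in each a carbon-nitrogen double bond shifts from one side of that nitrogen to the other. In the ketenimine that nitrogen is N10. In the chain of the second reaction it is N11. Each drawn molecule has eight heavy atoms.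

The differences are plain too. One reaction moves a carbon group, the aldehyde group; the other moves a nitrogen group, the methylamino group, and a hydrogen in addition. The ring at the transition state has four atoms in the ketenimine and six in the nitrogen chain. The ketenimine carries an oxygen and one nitrogen, and the other molecule carries four nitrogens. Cumulated double bonds stand on the left of the first drawing and on the right of the second: one reaction uses up such a run, and the other builds one.

Moving the standard state from 1 atm to 1 M leaves both free-energy barriers as they are: in each reaction one species goes in and one saddle point comes out. The low modes' treatment after Grimme moves the first reaction's barrier by about -0.7 and the second's by about -0.4 kcal/mol in the last step, apart from the standard state.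

The two barriers lie within 1.0 kcal/mol of each other at both ends of the series, in electronic energy and in free energy (low modes after Grimme, 1 M). Step by step, the first reaction's barrier less the second's changes by +2.1 with zero-point energy, by +0.5 on the way to enthalpy, by -1.0 on the way to free energy and by -0.4 kcal/mol in the last step: together +1.2 kcal/mol, from -0.5 kcal/mol in electronic energy to +0.7 kcal/mol in free energy (low modes after Grimme, 1 M); a plus raises the first reaction's barrier against the second's. No other step moves the gap as far as zero-point energy does; that step leads in 74 of every 100 pairs of this kind (a hydrogen at the changing bonds in one reaction alone; both from one molecule to one) drawn as this one is, computed alike, in which one step leads at all; the parts of zero-point energy and of the step to free energy have opposite signs. With zero-point energy the second reaction's barrier changes by -3.8 and the first reaction's by -1.7 kcal/mol: the lower step, by 2.1 kcal/mol, is the second reaction's.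

In the second drawing, C4-H4 breaks on the carbon that carries the terminal imine nitrogen, right beside C6, the carbon that takes up H4. Above 2,500 cm-1 the first reaction has nine modes in the reactant and nine at the saddle point, the second eight and seven; in both the first count equals the number of bonds to hydrogen atoms; C4-H4, the one bond to hydrogen that breaks in the second reaction, stands beside one such mode that is missing at its saddle point; the first reaction has no bond to hydrogen that breaks and keeps every such mode. Next, for those bonds to hydrogen and for everything else, of the two zero-point steps the modes above 2,500 cm-1 give +0.3 in the first reaction and -4.2 kcal/mol in the second, 4.5 kcal/mol apart, the lower in the second reaction; all other modes together give -2.0 in the first and +0.4 kcal/mol in the second.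

Our two drawings hold one hydrogen that moves from carbon to carbon, and in this pair, as in 79 of 100 of its kind, the lower zero-point step is that of the reaction with a hydrogen among the atoms whose bonds form or break; here every pair of the kind is counted, whichever step leads, and only the two zero-point steps are compared. In the second reaction one stretch of a bond to hydrogen, a mode above 2,500 cm-1, is there in the reactant and not at the saddle point: that of the bond that breaks; its zero-point energy comes off the barrier; the modes above 2,500 cm-1 put 4.5 kcal/mol between the two zero-point steps, and all other modes together take back 2.4 kcal/mol of it.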